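What does a reader who has only the drawing think of on seeing it? The forecaster thought at once of a nitrogen adding to an alkyne within one molecule. The reactant is `C#CC/N=C\N=C`, and with its labels it reads `C=[N:8]/C=N\C[C:3]#[CH:7]`. N8 is the nitrogen of the terminal methylene imine, C3 is the internal carbon of the alkyne, and C7 is the alkyne end that carries a hydrogen. In the product `[H]/[C-:7]=[C:3]1\CN=C[N+:8]1=C` the N8-C3 bond forms, so a ring of five atoms closes. As drawn, N8 then bears a positive formal charge and C7 a negative one, while the starting molecule is neutral throughout.

How would such a step be priced from the drawing alone? The forecaster reasoned, mistakenly, that the positive end would be spread over both nitrogens and the carbon between them, whereas in this iminium the charge is shared by N8 and the methylene carbon outside the ring. It thought that the negative end would have no neighbour able to take up its charge. With no surroundings to ease the separation of charge, the step was expected to cost a great deal of energy. The forecaster inferred that the transition state should then lie late on the path, with the new bond already short. The forecaster concluded that the barrier should be high, since making the new bond would have to pay for an unsupported carbanion.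

What has to be known to test this? The geometry at the saddle point is the place to start. How close have the two atoms come there? The optimised saddle point has N8-C3 measuring 1.80 Å at the transition state, and the closed ring has N8-C3 measuring 1.46 Å at the product end of the path. On that distance, the blind forecast of 1.95 Å for N8-C3 at the transition state came out 0.15 Å too long, which counts as a hit.

A distance says nothing on its own about how much bond there is, and that needs a definition: the charges are IAO charges and the bond orders are of Wiberg's kind, in the IAO basis, at B3LYP-D3(BJ)/def2-SVP. By that definition the saddle point shows N8-C3 with a bond order of 0.49 at the transition state and C3-C7 with a bond order of 2.34. Set against the two ends of the path, N8-C3 has made 51% of its change in bond order. Where does the charge stand? The nitrogen starts with a charge of -0.27 e on N8 at the reactant end of the path and carries a charge of -0.08 e on N8 at the transition state. The carbon it attacks goes from a charge of -0.01 e on C3 at the reactant end of the path to a charge of -0.03 e on C3 at the transition state. As for the course of the ring closure, the path has a single stage. The blind forecast that the transition state would be late does not hold: this is a central transition state.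

That leaves the energies, and a convention must come ahead of them: barriers are counted from the minimum at the reactant end of the path; unless something else is named they are given in electronic energy, in the gas phase, at ωB97M-V/def2-TZVP//B3LYP-D3(BJ)/def2-SVP. What separates the ends of the path? The calculation finds a 28.2 kcal/mol reaction energy in electronic energy between the minima at the two ends of the path at ωB97M-V/def2-TZVP//B3LYP-D3(BJ)/def2-SVP in the gas phase. How high is the climb to the saddle point? The ring closure has a barrier in electronic energy above the minimum at the reactant end of the path at ωB97M-V/def2-TZVP//B3LYP-D3(BJ)/def2-SVP in the gas phase that comes to 33.8 kcal/mol. Here the blind forecast of 38.0 kcal/mol for the barrier in electronic energy above the minimum at the reactant end of the path at ωB97M-V/def2-TZVP//B3LYP-D3(BJ)/def2-SVP in the gas phase came out 4.2 kcal/mol too high.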